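The forecaster saw the drawn step, the bonds that change, the level and the medium, with no number of the calculation anywhere. The step: `C1C2(CCN(C1)[CH2:4][C@@H:7]([C@@H]1COc3c(O1)cccc3)[O:1][C:3](C)=[O:9])[C@H](NC(O2)=O)CC>>c1cccc2c1O[C@@H](CO2)/[CH:7]=[CH:4]/N1CCC2(CC1)[C@@H](CC)NC(O2)=O.[O:1]=[C:3]([OH:9])C`. The drawing shows a loss of acetic acid from an acetate.

Reading the drawing: in the reactant, C4 is the methylene carbon on the ring nitrogen and carries H4. Its neighbour C7 carries the acetate through O1. C3 is the acetate's carbonyl carbon, with O9 as its carbonyl oxygen. O9-H4 forms, C7-O1 breaks and C4-H4 breaks. C4-C7 becomes double. In the product O1 is the carbonyl oxygen of the acid and O9 carries the former H4.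

The forecaster pictured O9 reaching across to take H4 from C4 in a cyclic arrangement. It reasoned that cleavage of C7-O1 should run ahead of the proton transfer. That should leave partial cationic character on C7 and partial anionic character on the departing acetate. For the barrier, the forecaster reasoned from an ordinary secondary acetate. The ring nitrogen on C4 should help, since its lone pair could align with C4-H4 and weaken it. That lone pair should also conjugate with the forming double bond and push density toward C7. The oxygen on the ring carbon next to C7 should destabilise positive charge at C7 and remove part of the benefit of a secondary centre. The forecaster expected the net effect to be a moderate reduction from the ordinary case. The forecaster judged the free energy correction to be small. The forecaster expected C7-O1 to be greatly stretched at the saddle point. The hydrogen should sit in flight and somewhat nearer O9 than C4, since the nitrogen should make C4-H4 easy to give up and the acetate oxygen should be quite basic.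

Geometries and energies were obtained with a neural network potential named OrbMol v2. The potential approximates ωB97M-V/def2-TZVPD. A small network taught on like steps at the potential's target DFT level adjusted the electronic energies and left the geometries unchanged. Counting starts at the reactant-side minimum, with gas-phase free energy (low modes treated after Grimme, at 298 K and 1 atm).

The height first. The calculation shows a 44.4 kcal/mol barrier. The blind forecast of 40.0 kcal/mol for the barrier turned out 4.4 kcal/mol too low. For the balance of the step, the computed figure is a -2.6 kcal/mol reaction energy between the two end minima, where the products stay together as one complex. The barrier comes from one initial conformer.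

Now the breaking carbon-oxygen bond. The optimised structures show C7-O1 measuring 1.44 Å at the reactant end of the path, against C7-O1 measuring 1.99 Å at the saddle. The guess of 2.12 Å for C7-O1 turned out 0.13 Å too long.

Wiberg bond orders come from GFN2-xTB. In those terms the saddle point shows C7-O1 with a bond order of 0.32 in the transition structure. Around the acetate carbon there is C3-O9 with a bond order of 1.40, beside O1-C3 with a bond order of 1.48. Between the two carbons of the new double bond stands C4-C7 with a bond order of 1.39.

Now H4, carbon side. The structures show C4-H4 measuring 1.09 Å at the path's start, against C4-H4 measuring 1.33 Å at the saddle. The saddle point also has C4-H4 with a bond order of 0.43.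

Oxygen side. The product has O9-H4 at 0.99 Å at the path's end. For the saddle point there is O9-H4 with a bond order of 0.38 in the transition structure. Beside it stands O9-H4 measuring 1.29 Å at the saddle. The guess of 1.25 Å for O9-H4 ended up 0.04 Å too short. The drawing leaves out a hydrogen bond from H4 to a nitrogen, present at the end. The thermal terms were taken from the uncorrected potential.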